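`CC(C)C/[CH:9]=[CH:8]/[CH2:1][SiH3:2]`

Let us begin with what stays the same in both reactions: a three-carbon chain with silicon, Si2, on the methylene carbon C1, and a double bond between C8 and C9. On the board we draw one reaction as `CC(C)C/[CH:9]=[CH:8]/[CH2:1][SiH3:2]>>CC(C)C[C@@H:9]([CH:8]=[CH2:1])[SiH3:2]` and the other as `FC(F)(F)c1ccc(/[CH:9]=[CH:8]/[CH2:1][SiH3:2])cc1>>FC(F)(F)c1ccc([C@@H:9]([CH:8]=[CH2:1])[SiH3:2])cc1`. In each, the silyl group moves along the chain from C1 to C9. Si2-C9 forms and Si2-C1 breaks, in the same step. C1-C8 rises to a double bond and C8-C9 drops to a single bond.

Now the one thing we change. It is the group on C9: an isobutyl group in one member, a 4-(trifluoromethyl)phenyl group in the other. C9 is itself a reacting atom, the atom that gains the bond to silicon. That leaves us three questions. How high is the barrier for each member? What do the two distances around silicon look like at each transition state? And how evenly do the bonds change?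

We start with the barrier, and we fix our terms: the level is ωB97M-V/def2-TZVP//B3LYP-D3(BJ)/def2-SVP in the gas phase and the energies are given in electronic energy, unless something else is named; a barrier is counted from the reactant at its lowest located minimum. Going from the 4-(trifluoromethyl)phenyl member to the isobutyl member raises the barrier in electronic energy above the reactant at its lowest located minimum at ωB97M-V/def2-TZVP//B3LYP-D3(BJ)/def2-SVP in the gas phase by 1.8 kcal/mol, from 46.8 kcal/mol to 48.6 kcal/mol.

Now we put the two transition states side by side, one bond at a time. The group stands on C9. The bond to ask about next is Si2-C9, the one that forms at that atom. How long is it at each saddle point? Si2-C9 at the transition state of the isobutyl member, 2.31 Å, is shorter than that bond at the transition state of the 4-(trifluoromethyl)phenyl member, 2.35 Å. Then we walk across silicon to the bond that breaks. Si2-C1 at the transition state of the 4-(trifluoromethyl)phenyl member, 2.43 Å, is longer than that bond at the transition state of the isobutyl member, 2.32 Å. Reading each member on its own, Si2-C9 at the transition state of the 4-(trifluoromethyl)phenyl member, 2.35 Å, is shorter than Si2-C1, 2.43 Å. Then Si2-C9 at the transition state of the isobutyl member, 2.31 Å, and Si2-C1, 2.32 Å, are about the same.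

Distances are one measure, and bond orders are another. Bond orders are Wiberg bond orders in the IAO basis, at B3LYP-D3(BJ)/def2-SVP. How far has each bond come? Si2-C1 is further along than Si2-C9 at the transition state of the 4-(trifluoromethyl)phenyl member. In the other member, at the transition state of the isobutyl member, Si2-C9 is less advanced than Si2-C1. What of the two bonds on average? The mean share of their change in bond order that the two forming and breaking bonds have made at the transition state of the 4-(trifluoromethyl)phenyl member, 53%, and that at the transition state of the isobutyl member, 51%, are about the same. And how evenly do they change? The synchronicity at the transition state of the 4-(trifluoromethyl)phenyl member, 0.49, is smaller than that at the transition state of the isobutyl member, 0.56. Where do the saddle points stand along the path? The transition state is central in both members.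

Where does the step end? The reaction energy in electronic energy between the separate, relaxed molecules of the two sides at ωB97M-V/def2-TZVP//B3LYP-D3(BJ)/def2-SVP in the gas phase for the isobutyl member, 3.1 kcal/mol, is lower than that for the 4-(trifluoromethyl)phenyl member, 4.5 kcal/mol. Seen at the level of the geometries, the barrier in electronic energy above the reactant at its lowest located minimum at B3LYP-D3(BJ)/def2-SVP in the gas phase for the isobutyl member, 51.1 kcal/mol, is higher than that for the 4-(trifluoromethyl)phenyl member, 47.5 kcal/mol.

Does the lower barrier go with a longer or a shorter Si2-C1 distance at the transition state?

In this pair the lower barrier in electronic energy above the reactant at its lowest located minimum at ωB97M-V/def2-TZVP//B3LYP-D3(BJ)/def2-SVP in the gas phase goes with the longer Si2-C1 distance at the transition state.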